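Question: for the step `C=[C:2](N)[CH:9](C)[C-:8]=[NH2+:6]>>C=[C:2](N)/[C:8]([NH2:6])=[CH:9]\C`, which bonds change, and what barrier does each level of theory assign to its saddle point?

Answer. The bonds come straight from the labelled structures. C8-C2 forms and C2-C9 breaks. In the reactant `C=[C:2](N)[CH:9](C)[C-:8]=[NH2+:6]`, C9 carries a methyl group, a hydrogen, the carbon C2 and the carbon C8. C2 is the substituted end of a terminal double bond and also bears an amino group. C8 is drawn with a negative formal charge and a double bond to N6, and N6 is drawn with the positive formal charge. In the product `C=[C:2](N)/[C:8]([NH2:6])=[CH:9]\C`, C2 is attached to C8, and the formal charges are gone. The group around C2 has therefore moved from C9 to the neighbouring carbon C8.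

Two further bonds change their drawn order in the same step. C8-N6 drops to a single bond, which leaves N6 as a plain amino nitrogen. C8-C9 rises to a double bond, so the product is drawn with two carbon-carbon double bonds joined through the new bond. At the saddle point three of the four labelled atoms form a ring, namely C2, C8 and C9. The bond C8-N6 lies outside that ring.

All stationary points, meaning the saddle point and the minima on both sides of it, were optimised at B3LYP-D3(BJ)/def2-SVP in the gas phase. Each of the remaining levels is a single-point energy on those structures. What stays open is a matter of numbers. How high is the barrier for this shift? What do the remaining levels give for it? Does the dispersion term matter for it?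

A convention is needed before any energy appears: barriers are counted from the minimum at the reactant end of the path; unless something else is named they are given in electronic energy, in the gas phase, at B3LYP-D3(BJ)/def2-SVP.

For the barriers, with the saddle point and the minima on both sides kept as optimised at B3LYP-D3(BJ)/def2-SVP, the barrier in electronic energy above the minimum at the reactant end of the path in the gas phase comes to 39.6 kcal/mol at B3LYP-D3(BJ)/def2-SVP, 39.6 kcal/mol at B3LYP/def2-SVP, 40.0 kcal/mol at M06-2X/def2-TZVP and 42.0 kcal/mol at ωB97M-V/def2-TZVP.

The reaction energies belong in a paragraph of their own. At the level of the geometries the step has a reaction energy in electronic energy between the minima at the two ends of the path at B3LYP-D3(BJ)/def2-SVP in the gas phase that comes to -33.3 kcal/mol. With the dispersion term left out there is a reaction energy in electronic energy between the minima at the two ends of the path at B3LYP/def2-SVP//B3LYP-D3(BJ)/def2-SVP in the gas phase that comes to -33.1 kcal/mol. The next level in the series yields a reaction energy in electronic energy between the minima at the two ends of the path at M06-2X/def2-TZVP//B3LYP-D3(BJ)/def2-SVP in the gas phase that comes to -32.4 kcal/mol. The remaining one yields a reaction energy in electronic energy between the minima at the two ends of the path at ωB97M-V/def2-TZVP//B3LYP-D3(BJ)/def2-SVP in the gas phase that comes to -30.3 kcal/mol.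

Now the shifts in the barrier, in the same sequence of levels. As for dispersion, at B3LYP-D3(BJ)/def2-SVP, in electronic energy, the D3(BJ) dispersion term moves the barrier, counted from the minimum at the reactant end of the path, by 0.0 kcal/mol, which counts as about the same. Set against B3LYP-D3(BJ)/def2-SVP, M06-2X/def2-TZVP//B3LYP-D3(BJ)/def2-SVP moves the barrier, counted from the minimum at the reactant end of the path, by 0.4 kcal/mol, which counts as about the same, both in electronic energy in the gas phase. Set against B3LYP-D3(BJ)/def2-SVP, ωB97M-V/def2-TZVP//B3LYP-D3(BJ)/def2-SVP raises the barrier, counted from the minimum at the reactant end of the path, by 2.5 kcal/mol, both in electronic energy in the gas phase.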